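Read from the drawn structures, the four-carbon partner `Br/[CH:2]=[CH:7]/[CH:9]=[CH2:3]` carries a bromine atom on C2, at one terminus of its chain of two conjugated double bonds, while the other terminus, C3, is an unsubstituted methylene end. The two-carbon partner `CN(C)C(=O)[CH:8]=[CH2:5]` bears a dimethylamide group on C8, and its other alkene carbon, C5, is again a plain methylene end. In the product `CN(C)C(=O)[C@H:8]1[C@@H:2](Br)[CH:7]=[CH:9][CH2:3][CH2:5]1` a six-membered carbocycle has been made, and the bromine and the dimethylamide group stand on neighbouring ring carbons.

The bookkeeping of bonds can be read from the same drawings. C3-C5 forms between the two methylene ends, and C2-C8 forms between the two substituted carbons. C3-C9 drops to a single bond, as do C7-C2 and C5-C8, and C9-C7 rises to a double bond. At the saddle point the reacting atoms form a ring of six atoms, in the endo arrangement and with the four-carbon partner s-cis. That saddle point, and the minima on either side of it, were optimised at B3LYP-D3(BJ)/def2-SVP in the gas phase; every other level discussed below is a single point on those geometries.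

Two questions remain open once the structures have been read. How high is the barrier at the level of the geometries, and what does each of the other levels return for the same stationary points? A convention is needed to answer either: unless something else is named, an energy here is an electronic energy at B3LYP-D3(BJ)/def2-SVP in the gas phase, and a barrier is counted from the separated molecules.

For the height of the saddle point, on the geometries optimised at B3LYP-D3(BJ)/def2-SVP, the saddle point's and those of the minima on both sides, the barrier in electronic energy above the separated molecules in the gas phase comes to 7.9 kcal/mol at B3LYP-D3(BJ)/def2-SVP, 12.5 kcal/mol at B3LYP-D3(BJ)/def2-TZVP, 14.6 kcal/mol at M06-2X/def2-TZVP, 6.4 kcal/mol at PBE0-D3(BJ)/def2-SVP and 9.8 kcal/mol at PBE0-D3(BJ)/def2-TZVP.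

The reaction energy is treated separately. The level of the geometries returns a reaction energy of -48.3 kcal/mol in electronic energy between the separate, relaxed molecules of the two sides at B3LYP-D3(BJ)/def2-SVP in the gas phase. With the triple-zeta basis the same treatment yields a reaction energy of -40.8 kcal/mol in electronic energy between the separate, relaxed molecules of the two sides at B3LYP-D3(BJ)/def2-TZVP//B3LYP-D3(BJ)/def2-SVP in the gas phase. Next stands a reaction energy of -46.5 kcal/mol in electronic energy between the separate, relaxed molecules of the two sides at M06-2X/def2-TZVP//B3LYP-D3(BJ)/def2-SVP in the gas phase. The remaining two single points give a reaction energy of -57.5 kcal/mol in electronic energy between the separate, relaxed molecules of the two sides at PBE0-D3(BJ)/def2-SVP//B3LYP-D3(BJ)/def2-SVP in the gas phase and a reaction energy of -51.3 kcal/mol in electronic energy between the separate, relaxed molecules of the two sides at PBE0-D3(BJ)/def2-TZVP//B3LYP-D3(BJ)/def2-SVP in the gas phase.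

What these results show is limited to this one saddle point and these five levels, and no ranking of the levels is offered. How does each barrier stand against that of the geometries' own level? Taking the levels in the order used above, going from B3LYP-D3(BJ)/def2-SVP to B3LYP-D3(BJ)/def2-TZVP//B3LYP-D3(BJ)/def2-SVP, in electronic energy in the gas phase, raises the barrier, counted from the separated molecules, by 4.6 kcal/mol. In the next case, going from B3LYP-D3(BJ)/def2-SVP to M06-2X/def2-TZVP//B3LYP-D3(BJ)/def2-SVP, in electronic energy in the gas phase, raises the barrier, counted from the separated molecules, by 6.7 kcal/mol. For the third, going from B3LYP-D3(BJ)/def2-SVP to PBE0-D3(BJ)/def2-SVP//B3LYP-D3(BJ)/def2-SVP, in electronic energy in the gas phase, lowers the barrier, counted from the separated molecules, by 1.6 kcal/mol. Finally, going from B3LYP-D3(BJ)/def2-SVP to PBE0-D3(BJ)/def2-TZVP//B3LYP-D3(BJ)/def2-SVP, in electronic energy in the gas phase, raises the barrier, counted from the separated molecules, by 1.9 kcal/mol.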